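`C[CH:5]=[O:4].C=[C:8]=[C:3]=N`

Read off the drawing, C5 carries a methyl group and a hydrogen beside its double bond to O4, C8 carries a methylene end, and C3 carries a nitrogen with one hydrogen on it: `C[CH:5]=[O:4].C=[C:8]=[C:3]=N>>[H]/N=[C:3]1\[O:4][CH:5](C)[C:8]1=C`. In this step, as in every member of its class, a carbon-carbon bond forms, a carbon-oxygen bond forms, a carbon-carbon double bond becomes a single bond and a carbon-oxygen double bond becomes a single bond; the members are steps that start from two molecules, all from a public data set and recomputed here. The sorting looks at the changing bonds and at which of them share an atom, at nothing beyond in the molecules; the members hold up to 10 non-hydrogen atoms. One molecule is the aldehyde `C[CH:5]=[O:4]`, with C5 as its carbonyl carbon and O4 as its carbonyl oxygen. The other is `C=[C:8]=[C:3]=N`, an open chain of four non-hydrogen atoms joined by three consecutive double bonds. Its two inner atoms are C8 and C3, each standing in two double bonds and bearing no hydrogen. Neither molecule has a ring or a formal charge. The aldehyde carbon C5 attacks the chain at C8, and C5-C8 forms as a new bond. The aldehyde oxygen O4 binds to the neighbouring chain atom, and O4-C3 forms as a new bond. C3-C8 drops to a single bond, and C5-O4 drops to a single bond. At the saddle point the reacting atoms form a ring of four atoms. New in the product is a four-membered ring of one oxygen and three carbons, with C3 now bearing its double bond to nitrogen outside the ring and C8 its double bond to the methylene carbon outside the ring. Gas phase, electronic energies, barriers from the separated molecules; the geometries come from B3LYP-D3(BJ)/def2-SVP. At B3LYP/def2-SVP this step's barrier is 28.5 kcal/mol, at B3LYP-D3(BJ)/def2-SVP 23.6 kcal/mol: a move by -4.9 kcal/mol. Of its class 193 steps are computed alike: for them that move has a median of -5.7 kcal/mol, and eight of ten lie between -7.1 kcal/mol and -4.8 kcal/mol: this step lies inside that span. For a next step of this class computed alike, add the class's median to its barrier at B3LYP/def2-SVP and allow 1.4 kcal/mol either way for the barrier at B3LYP-D3(BJ)/def2-SVP: in the class itself that held for eight of ten or more of the steps. If nothing is added, this step's barrier at B3LYP/def2-SVP is 4.9 kcal/mol off the one at B3LYP-D3(BJ)/def2-SVP; adding the median gives 22.8 kcal/mol and leaves 0.8 kcal/mol: within the allowance. This step is itself among the 193 steps counted.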